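`[Pd+:6](<-[P:1](C)(C)C)(<-[OH:2][B-:4]1(OCCO1)[c:5]1ccc(F)cc1)[c:3]1oc(COc2ccc(c(C(N)=O)c2F)F)nc1-c1ccc(cc1)OC(F)(F)F`

On both sides of the step the oxazole ring holds to Pd6 through C3, and the glycol ring stays on B4. O2 also stays on both Pd6 and B4. Here is the step: `[Pd+:6](<-[P:1](C)(C)C)(<-[OH:2][B-:4]1(OCCO1)[c:5]1ccc(F)cc1)[c:3]1oc(COc2ccc(c(C(N)=O)c2F)F)nc1-c1ccc(cc1)OC(F)(F)F>>[Pd:6](<-[OH:2][B:4]1OCCO1)(<-[P:1](C)(C)C)([c:3]1oc(COc2ccc(c(c2F)C(N)=O)F)nc1-c1ccc(OC(F)(F)F)cc1)[c:5]1ccc(cc1)F`.

OrbMol v2 (a neural network potential) yielded both energies and geometries. I read the drawing first. The change drawn is a transmetalation from a bound boronate. P1 belongs to trimethylphosphine. Pd6 carries P1, C3 and O2. B4 carries O2, the fluorophenyl carbon C5 and both glycol oxygens. The drawing leaves it out, but C5 bridges B4 and Pd6 from the start. Pd6-C5 forms and C5-B4 breaks.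

The forecaster saw the drawing and took the start as a cationic palladium centre, already pre-organised into a closed ring of Pd6, O2, B4 and C5. It reasoned that the aryl ring only had to slide from a loose contact to a true sigma bond, with little reorganisation. It judged C5 nucleophilic on anionic boron, and it thought the para fluorine took little from that against a strongly accepting metal. It pictured boron flattening to a neutral trigonal centre as C5-B4 stretched, helped by donation from its oxygens. It called the barrier modest, for the contact already existed while the carbon-boron bond still had to break in large part. It called the step clearly downhill, from charge neutralisation at palladium and a real metal-aryl bond, tempered by the aryl sitting opposite the phosphine and the weak hold on the neutral boron hydroxide. It placed the saddle early to central, with the forming bond moderately longer than its final value.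

Now I turn to the calculation. The zero is the first minimum, in gas-phase electronic energy, if nothing else is said. I read a barrier of 9.4 kcal/mol in electronic energy. The path was followed from one starting conformer. The forecast of 10.0 kcal/mol for the barrier in electronic energy proved 0.6 kcal/mol too high. I also read a barrier of 8.9 kcal/mol in free energy at 298 K, low modes after Grimme and a barrier of 14.2 kcal/mol in electronic energy for the way back. Counted from the start, the final form is 4.8 kcal/mol lower in electronic energy. The free energy of the step at 298 K comes to -5.4 kcal/mol. On the end minus the start in electronic energy the forecaster gave -15.0 kcal/mol, which is 10.2 kcal/mol too low. The potential was built to copy ωB97M-V with def2-TZVPD.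

Now I look at the bonds. At the saddle point the four atoms on Pd6 pair off, C5 across from P1 and O2 across from C3. Pd6-C5 is 2.31 Å in the form it leaves, 2.15 Å at the saddle and 2.04 Å in the form it reaches. On the forming bond at the saddle point the forecaster said 2.20 Å, which is 0.05 Å too long. C5-B4 runs from 1.65 Å in the form it leaves to 1.99 Å at the saddle. For the breaking bond at the transition state the guess was 2.00 Å, 0.01 Å too long. I follow O2 next. B4-O2 passes from 1.54 Å in the form it leaves to 1.45 Å at the saddle point and to 1.38 Å in the form it reaches. Pd6-O2 is 2.09 Å in the form it leaves and 2.12 Å at the saddle point. The angle C3-Pd6-O2 moves from 170° in the form it leaves to 167° in the transition state and to 163° in the form it reaches. In the form it leaves the sum of the three oxygen-boron-oxygen angles at B4 is 327°, at the saddle point 341°, in the form it reaches 360°. No further arrangement of the groups round palladium was computed.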